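Student: Which bonds have to be made and broken in `FC(F)(F)c1ccc(/[CH:2]=[O+:3]/[BH3-:4])cc1>>FC(F)(F)c1ccc([CH2:2][O:3][BH2:4])cc1`, and what do two kinds of calculation give for its barrier?

Tutor: H4-C2 has to be made and B4-H4 has to be broken. As drawn, from left to right, this step is a hydride shift from boron to carbon in the Lewis adduct of a borane and a carbonyl compound. Let us take the reactant one atom at a time, reading only what is drawn. C2 is the carbonyl carbon: it has a double bond to O3, one hydrogen of its own, and a bond to a benzene ring. That ring carries a trifluoromethyl group para to C2. O3 is bound to two atoms, C2 and B4, and bears a formal positive charge. B4 bears a formal negative charge and holds three hydrogens beside its bond to O3. One of those three is H4, the hydrogen that changes partner. The two formal charges sit on neighbouring atoms and cancel, so the adduct as a whole is neutral. B4 and C2 are both bound to O3, which means that H4 passes between two atoms linked through that oxygen. In the product, the new bond H4-C2 makes C2 a methylene carbon with two hydrogens, still bound to the ring and to O3. C2-O3 drops to a single bond. B4 is left with two hydrogens and O3, and the formal charges are gone. B4-O3 is drawn as a single bond on both sides. The benzene ring and the trifluoromethyl group are drawn unchanged. Geometries from B3LYP-D3(BJ)/def2-SVP; on them electronic energies in the gas phase, barriers from the reactant at its lowest located minimum. -0.1 kcal/mol: by so much this step's barrier moves from M06-2X/def2-TZVP, 13.6 kcal/mol, to ωB97M-V/def2-TZVP, 13.5 kcal/mol. Of its class 120 steps are computed alike: for them that move has a median of 0.0 kcal/mol, and eight of ten lie between -0.3 kcal/mol and +0.4 kcal/mol: this step lies inside that span. Between M06-2X/def2-TZVP and ωB97M-V/def2-TZVP the class's median move is small, 0.0 kcal/mol: on a next step of this class computed alike it is the allowance that counts: 0.4 kcal/mol around the barrier at M06-2X/def2-TZVP with the median added, as in eight of ten or more of these steps. For this step too the sum came within the allowance: 13.6 kcal/mol, 0.1 kcal/mol from its barrier at ωB97M-V/def2-TZVP; without the median added the miss is 0.1 kcal/mol; this step is itself among the 120 steps counted.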